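The groups at the reacting atoms can be read straight off the drawing: `O=[N+]([O-])c1cccc([N:2]=[N+:6]=[N-:1])c1.C[C:8]#[C:7]Br>>C[c:8]1[n:2](-c2cccc([N+](=O)[O-])c2)[n:6][n:1][c:7]1Br`. As drawn, from left to right, this step is a 1,3-dipolar cycloaddition of an azide to an alkyne. The azide is `[N-:1]=[N+:6]=[N:2]c1cccc([N+](=O)[O-])c1`, a chain of three nitrogens on a benzene ring. N2 is the nitrogen bonded to that ring, N6 is the middle nitrogen with the formal positive charge, and N1 is the end nitrogen with the formal negative charge. The benzene ring also carries a nitro group, and one ring carbon lies between the carbon bearing the azide and the carbon bearing the nitro group. The alkyne is `C[C:8]#[C:7]Br`. Its two triple-bonded carbons each carry one group: C8 has a methyl group and C7 has a bromine atom. Neither alkyne carbon carries a hydrogen.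

Two bonds must form, and each joins an end of the azide chain to an alkyne carbon. N2-C8 forms between the nitrogen bearing the benzene ring and the carbon bearing the methyl group. N1-C7 forms between the end nitrogen and the carbon bearing the bromine. No bond breaks as drawn, and every atom of both molecules ends up in the product, `C[c:8]1[c:7](Br)[n:1][n:6][n:2]1-c1cccc([N+](=O)[O-])c1`. What is new in it is a five-membered triazole ring made of N2, N6, N1, C7 and C8, with C8-C7 now a ring bond in place of the triple bond. N2 now bears the benzene ring as a ring nitrogen, C8 keeps its methyl group and C7 keeps its bromine.

Counted from the separated molecules: electronic energies, gas phase, geometries from B3LYP-D3(BJ)/def2-SVP throughout. +5.6 kcal/mol: by so much this step's barrier moves from B3LYP-D3(BJ)/def2-SVP, 15.5 kcal/mol, to ωB97M-V/def2-TZVP, 21.1 kcal/mol. The 131 steps of its class computed alike show +5.8 kcal/mol in the median for that change, eight of ten between +5.1 kcal/mol and +6.7 kcal/mol: this step lies inside that span. The barrier at B3LYP-D3(BJ)/def2-SVP with the class's median added came within 0.9 kcal/mol of the barrier at ωB97M-V/def2-TZVP in eight of ten or more of these steps: allow for as much on a next step of the class. This step's own sum, 21.3 kcal/mol, misses its barrier at ωB97M-V/def2-TZVP by 0.2 kcal/mol: within the allowance; with nothing added the two barriers lie 5.6 kcal/mol apart; this step is one of the 131 steps counted.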